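In `O=C(c1c2c(sc1-c1ccc(O)cc1)cc(O)cc2)c1ccc(N2CCN(C(=O)[C:2](=[CH2:5])C)CC2)cc1.[C:1](C)(C)C>>c1cc(N2CCN(C([C:2]([CH2:5][C:1](C)(C)C)C)=O)CC2)ccc1C(c1c2c(cc(cc2)O)sc1-c1ccc(O)cc1)=O`, C5 is the methylene end of a carbon-carbon double bond, and its neighbour C2 bears a methyl group and the carbonyl group of an amide. The amide nitrogen belongs to a six-membered ring. C1 is the radical centre of the tert-butyl radical and carries three methyl groups. What happens here is an attack of a carbon radical on the methylene carbon of an alkene that bears a carbonyl group. One bond forms, C5-C1, and C5-C2 becomes single, which leaves C2 as the radical centre of the product.

The forecaster reasoned that the electron-rich tert-butyl radical should be well matched to an electron-poor alkene. The forecaster expected a clearly exothermic step from trading a pi bond for a sigma bond, and it pictured an early transition state with a long forming bond. The forecaster judged that nitrogen donation into the carbonyl group would make the tertiary amide a weaker acceptor than an ester. It also expected a twisted amide to offer only partial conjugation with the developing radical. The forecaster reasoned that stiffening intermolecular modes should add free energy to the electronic barrier.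

For the new bond, the calculation finds C5-C1 of length 2.32 Å at the transition state, next to C5-C1 measuring 1.55 Å at the path's end. The blind guess of 2.33 Å for C5-C1 at the saddle point is 0.01 Å longer than the calculated value. The optimised structures give C5-C2 of length 1.33 Å in the path's first minimum, C5-C2 measuring 1.35 Å in the transition structure and C5-C2 measuring 1.49 Å at the product end.

The energies come next. Gas-phase free energy (low modes after Grimme, 1 atm and 298 K) is meant, counted from the complex of the two partners. A neural network potential named OrbMol v2 produced structures and energies. The calculation shows a 5.8 kcal/mol barrier. The blind guess of 7.0 kcal/mol for the barrier lies 1.2 kcal/mol over the calculated value. The product side comes with a -22.1 kcal/mol reaction energy from start to end of the path. Only one starting arrangement and conformer of the partners was followed. The potential imitates ωB97M-V with def2-TZVPD.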